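`C[C:9]1=[C:5](c2ccc(F)cc2)[CH2:10][CH:8]=[CH:7][CH2:3]1`

H10-H3 has to be made, and H10-C10 and C3-H3 have to be broken, in the reaction `C[C:9]1=[C:5](c2ccc(F)cc2)[CH2:10][CH:8]=[CH:7][CH2:3]1>>C[c:9]1[c:5](-c2ccc(F)cc2)[cH:10][cH:8][cH:7][cH:3]1.[H][H]`. The step drawn here, read from left to right, is a loss of dihydrogen from a cyclohexa-1,4-diene to an arene. The reactant `C[C:9]1=[C:5](c2ccc(F)cc2)[CH2:10][CH:8]=[CH:7][CH2:3]1` is a six-membered carbon ring with the drawn double bonds C5-C9 and C7-C8, joined through two ring methylene carbons: C10 links C5 to C8, and C3 links C9 to C7. Each methylene carbon bears two hydrogens, and the ones that leave are H10 on C10 and H3 on C3. C9 carries a methyl group and its ring neighbour C5 a para-fluorophenyl group. The products are dihydrogen `[H][H]` and the arene `C[c:9]1[cH:3][cH:7][cH:8][cH:10][c:5]1-c1ccc(F)cc1`, a benzene ring that carries both groups and one hydrogen on each of C10 and C3. C10-C5, C10-C8, C9-C3 and C3-C7, drawn single in the reactant, gain double-bond character in this ring, where C5-C9 and C7-C8 are arene ring bonds as well. The zero of every barrier is the reactant at its lowest located minimum; barriers are told in electronic energy, at B3LYP-D3(BJ)/def2-SVP; the structures are the gas-phase ones throughout, and a solvent model is laid on them in single-point calculations. In a conductor-like polarizable continuum model of acetonitrile this step's barrier is 44.9 kcal/mol; in the SMD (solvation model based on density) continuum model of acetonitrile it is 45.1 kcal/mol, a shift of +0.2 kcal/mol with the change of model. Looking at all 117 counted steps of this class, the same change of model shifts the barrier by +0.3 kcal/mol in the median, and by +0.2 kcal/mol to +0.3 kcal/mol in eight of ten; this step belongs to those counted and lies at the lower edge of that span. With a further step of the class in view, the estimate of the barrier in the SMD model of acetonitrile is the value in the conductor-like model of acetonitrile plus 0.3 kcal/mol; the margin on that is 0.1 kcal/mol (so far does the span reach from its median); no error of a continuum model is in that margin, only the spread of the shift. On the present step 44.9 kcal/mol plus 0.3 kcal/mol comes out at 45.2 kcal/mol; the barrier computed in the SMD model of acetonitrile is 45.1 kcal/mol; the two lie 0.1 kcal/mol apart, inside the margin; the barrier in the conductor-like model of acetonitrile, left as it is, lies 0.2 kcal/mol from the value computed in the SMD model of acetonitrile.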